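Look with me at the step as drawn, `C[O:5][C:7][CH2:8]c1cccc(C#N)c1>>C[O:5]/[CH:7]=[CH:8]\c1cccc(C#N)c1`, and start at the reacting atoms. What sits on them? C7 carries the methoxy group through O5, and its neighbour C8 carries a benzene ring with a cyano group meta to the point of attachment. As drawn, from left to right, this step is a 1,2-shift of hydrogen in a singlet carbene. What is the molecule on the left? You are looking at a carbene: C7 is drawn with two bonds, to O5 and to C8, and with no hydrogen at all. C8 on that side is a methylene carbon, holding H8, a second hydrogen and the ring besides its bond to C7. And the molecule on the right? There you have an enol ether: C7 holds O5, the former H8 and C8, and C8 holds the ring and one hydrogen. Which bonds are new, and which are gone? H8-C7 forms and H8-C8 breaks: H8 passes from C8 to C7. C8-C7 rises to a double bond, and across it the methoxy group and the ring stand cis. The two levels differ in how the energy is computed, not in the structures: the geometries are those of B3LYP-D3(BJ)/def2-SVP; a reaction energy is the difference between the reactant and the product, each at its lowest located minimum; the comparison is of electronic energies in the gas phase. At M06-2X/def2-TZVP this step's reaction energy is -52.6 kcal/mol; at ωB97M-V/def2-TZVP it is -50.2 kcal/mol: the reaction energy shifts by +2.4 kcal/mol. Within the class, over 117 counted steps, the shift has its median at +2.5 kcal/mol; +1.8 kcal/mol to +3.1 kcal/mol holds eight of ten; this step, not one of those counted, lies inside that span. Given a further step of the class, add 2.5 kcal/mol to its reaction energy at M06-2X/def2-TZVP to estimate the one at ωB97M-V/def2-TZVP, with a margin of 0.7 kcal/mol, as far as that span reaches from the median; the margin tells how well the one level can stand in for the other in this class, not how accurate either is. For this step the rule yields -52.6 kcal/mol plus 2.5 kcal/mol, that is -50.1 kcal/mol; at ωB97M-V/def2-TZVP the calculation gives -50.2 kcal/mol, a gap of 0.1 kcal/mol, inside the margin; without the median shift the two values lie 2.4 kcal/mol apart.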